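`Fc1cc(F)cc([C@@H:4]2[CH:3]=[C:5](C(F)(F)F)[O:2]2)c1>>Fc1cc(F)cc(/[CH:4]=[CH:3]/[C:5](C(F)(F)F)=[O:2])c1`

`C[Si](C)(C)[C@H:4]1[CH:3]=[C:5](C(F)(F)F)[O:2]1>>C[Si](C)(C)/[CH:4]=[CH:3]/[C:5](C(F)(F)F)=[O:2]`

The two reactions shown share their class: either one, taken from left to right as drawn, is a four-electron ring opening of a 2H-oxete.

The two reactions differ in a single group, the one on C4: the 3,5-difluorophenyl member carries a 3,5-difluorophenyl group there, the trimethylsilyl member a trimethylsilyl group. The left-hand side of each reaction is a four-membered ring of one oxygen atom and three carbon atoms. Round this ring, O2 is bonded to C4, C4 to C3, C3 by a double bond to C5, and C5 back to O2. The right-hand side of each reaction is an open chain of the same atoms, with a ketone at C5 and a C3-C4 double bond drawn trans. In both members, O2-C4 breaks and the ring is gone. C3-C4 rises to a double bond. O2-C5 rises to a double bond, the carbonyl of the ketone. C5-C3 drops to a single bond. The varied group sits directly on an atom whose bonds change, on both sides of the reaction. On the left-hand side, its attachment point C4 is the ring carbon bonded to O2 and C3. On the right-hand side, C4 is one end of the C3-C4 double bond, with C3 one bond away, C5 two bonds away and O2 three bonds away. In the 3,5-difluorophenyl member, the atom bonded to C4 is a carbon of the phenyl ring, and the two fluorine atoms stand further off on that ring. In the trimethylsilyl member, the atom bonded to C4 is silicon.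

Gas phase and electronic energy are common to the four reaction energies; which member has the lower, that is the more negative, reaction energy is said only for differences above 1.0 kcal/mol; the structures of reactants and products were optimised once, at B3LYP-D3(BJ)/def2-SVP, and both levels use them; either member's reaction energy is a difference between the reactant and the product, each at its lowest located minimum: right-hand side less left-hand side.

Taken at B3LYP/def2-SVP, the reaction energy is -32.4 kcal/mol in the 3,5-difluorophenyl member's case and -28.3 kcal/mol in the trimethylsilyl member's: the 3,5-difluorophenyl member is lower in reaction energy by 4.1 kcal/mol.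

At B3LYP-D3(BJ)/def2-SVP the reaction energy of the 3,5-difluorophenyl member is -32.5 kcal/mol and that of the trimethylsilyl member -27.7 kcal/mol; the 3,5-difluorophenyl member's reaction energy is the lower of the two, by 4.8 kcal/mol.

The difference, the trimethylsilyl member's reaction energy less the 3,5-difluorophenyl member's, is itself a reaction energy: that of a formal exchange, the trimethylsilyl member's reaction run forwards and the 3,5-difluorophenyl member's run backwards.

The 3,5-difluorophenyl member's reaction energy shifts by -0.1 kcal/mol between B3LYP/def2-SVP and B3LYP-D3(BJ)/def2-SVP; the trimethylsilyl member's shifts by +0.6 kcal/mol; the difference reads +4.1 kcal/mol at B3LYP/def2-SVP and +4.8 kcal/mol at B3LYP-D3(BJ)/def2-SVP and so changes by 0.7 kcal/mol.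

The count for this class covers 368 pairs built from 264 reactions: a pair's difference changes by a median of 0.3 kcal/mol, against 0.6 kcal/mol for a reaction energy alone, both as sizes; in eight pairs out of ten the change is 0.6 kcal/mol or less; a lower member is named at B3LYP/def2-SVP in 310 pairs; at B3LYP-D3(BJ)/def2-SVP that member stays lower in 297, gives way in none, and the call is too close in 13; that count includes this pair.

For one more pair from the class, the difference at B3LYP/def2-SVP serves as the estimate at B3LYP-D3(BJ)/def2-SVP, to within 0.6 kcal/mol eight times out of ten; the ranking is kept in 297 of 310 ranked pairs; single reaction energies are shifted at least twice as much, 0.6 kcal/mol against 0.3 kcal/mol in the median; whether either level is right in itself, these counts do not say.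

This pair: a change of 0.7 kcal/mol in the difference, outside the 0.6 kcal/mol that covers eight pairs in ten; the ranking is the same both times: the 3,5-difluorophenyl member lies lower at B3LYP/def2-SVP and at B3LYP-D3(BJ)/def2-SVP.

How often such an estimate holds was counted on some computed cases of the class; for further cases it may hold less often.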